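What is the barrier of the step `N#Cc1cccc(/[CH:8]=[CH:9]\[O:3][CH2:7][C:2]#[CH:5])c1>>N#Cc1cccc([C@@H:8]([CH:5]=[C:2]=[CH2:7])[CH:9]=[O:3])c1`, and how does its value depend on the level of theory?

C8 carries the aryl ring with the cyano group in the meta position, and C8 is double-bonded to C9. C9 bears O3, the oxygen of the vinyl ether. O3 is joined to the methylene carbon C7, C7 to the alkyne carbon C2, and C2 is triple-bonded to the terminal carbon C5. Across these atoms, C8-C5 forms and O3-C7 breaks. C9-O3 rises to a double bond, C8-C9 drops to a single bond, C2-C5 drops to a double bond, and C7-C2 rises to a double bond. At the transition state the reacting atoms form a ring of six atoms. The step drawn here, read from left to right, is a propargyl Claisen-type [3,3]-sigmatropic rearrangement to an allene.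

From the structures, the aldehyde formed from the vinyl ether should bring a strong gain in energy. The alkyne turning into an allene should cost energy, and the conjugation between the aryl ring and the double bond should be lost as well. The forecaster concluded that these opposing effects would leave a moderately exothermic reaction. For the barrier, the forecaster reasoned that the cyano group would have little influence on a pericyclic step. The barrier should stand near that of a generic ether of this type, and it should be a touch higher because of the conjugation lost at C8.

Now the energies: barriers are counted from the reactant at its lowest located minimum; unless something else is named they are given in electronic energy, in the gas phase, at ωB97M-V/def2-TZVP//B3LYP-D3(BJ)/def2-SVP. The calculation gives a barrier in electronic energy above the reactant at its lowest located minimum at ωB97M-V/def2-TZVP//B3LYP-D3(BJ)/def2-SVP in the gas phase that comes to 33.6 kcal/mol. The blind forecast of 31.0 kcal/mol for the barrier in electronic energy above the reactant at its lowest located minimum at ωB97M-V/def2-TZVP//B3LYP-D3(BJ)/def2-SVP in the gas phase came out 2.6 kcal/mol too low.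

The same saddle point can also be quoted at other levels of theory. On the geometries optimised at B3LYP-D3(BJ)/def2-SVP, the saddle point's and those of the minima on both sides, the barrier in electronic energy above the reactant at its lowest located minimum in the gas phase comes to 28.0 kcal/mol at B3LYP-D3(BJ)/def2-SVP, 34.0 kcal/mol at M06-2X/6-311+G(d,p), 33.8 kcal/mol at M06-2X/6-31G(d), 35.0 kcal/mol at ωB97X-D/def2-SVP and 33.6 kcal/mol at ωB97M-V/def2-TZVP. Each of these values can then be set against the level on which the geometries were optimised. For the first basis set of M06-2X, in electronic energy in the gas phase, the change from B3LYP-D3(BJ)/def2-SVP to M06-2X/6-31G(d)//B3LYP-D3(BJ)/def2-SVP raises the barrier, counted from the reactant at its lowest located minimum, by 5.8 kcal/mol. For its second basis set, in electronic energy in the gas phase, the change from B3LYP-D3(BJ)/def2-SVP to M06-2X/6-311+G(d,p)//B3LYP-D3(BJ)/def2-SVP raises the barrier, counted from the reactant at its lowest located minimum, by 6.0 kcal/mol. The remaining comparison is with ωB97X-D: in electronic energy in the gas phase, the change from B3LYP-D3(BJ)/def2-SVP to ωB97X-D/def2-SVP//B3LYP-D3(BJ)/def2-SVP raises the barrier, counted from the reactant at its lowest located minimum, by 7.0 kcal/mol.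

The step leads on to the allene aldehyde. The path ends with a reaction energy in electronic energy between the minima at the two ends of the path at ωB97M-V/def2-TZVP//B3LYP-D3(BJ)/def2-SVP in the gas phase that comes to -18.6 kcal/mol. The same path shows a reaction energy in electronic energy between the minima at the two ends of the path at B3LYP-D3(BJ)/def2-SVP in the gas phase that comes to -18.3 kcal/mol. The separated molecules give a reaction energy in electronic energy between the separate, relaxed molecules of the two sides at ωB97M-V/def2-TZVP//B3LYP-D3(BJ)/def2-SVP in the gas phase that comes to -18.7 kcal/mol. The blind forecast of -12.0 kcal/mol for the reaction energy in electronic energy between the separate, relaxed molecules of the two sides at ωB97M-V/def2-TZVP//B3LYP-D3(BJ)/def2-SVP in the gas phase came out 6.7 kcal/mol too high.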